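`C[C:8]([CH:5]=[CH2:9])=[CH2:4].CC(=O)OC[CH:6]=[O:3]`

The bonds change in a ring of six reacting atoms at the saddle point, C4, C8, C5, C9, C6 and O3, in this step: `C[C:8]([CH:5]=[CH2:9])=[CH2:4].CC(=O)OC[CH:6]=[O:3]>>CC(=O)OC[C@@H:6]1[CH2:9][CH:5]=[C:8](C)[CH2:4][O:3]1`. As drawn, from left to right, this step is a hetero-Diels-Alder reaction of a diene with a heterodienophile.

Reading the drawing: the diene `[CH2:9]=[CH:5][C:8](=[CH2:4])C` ends in the methylene carbons C4 and C9 and carries its methyl group on C8. The partner `CC(=O)OC[CH:6]=[O:3]` offers its aldehyde carbon C6 and the oxygen O3, and C6 bears the acetoxymethyl group. C9-C6 forms and C4-O3 forms. C9-C5 drops to a single bond, C8-C4 drops to a single bond, C6-O3 drops to a single bond, and C5-C8 rises to a double bond. The product carries a six-membered ring holding one oxygen and one carbon-carbon double bond. The saddle point is endo, with acetoxymethyl as the reference group.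

The saddle point and the minima on both sides were optimised at B3LYP-D3(BJ)/def2-SVP, and every other level below is a single point on those structures. Open points for later: how high is the barrier, how much does that number differ from level to level, and what happens to the reaction energy? Convention for these notes: what follows is electronic energy at B3LYP-D3(BJ)/def2-SVP in the gas phase, with each barrier counted from the separated molecules, wherever nothing else is named.

Shifts come before barriers, and the dispersion term opens the list. At B3LYP-D3(BJ)/def2-SVP, in electronic energy, the D3(BJ) dispersion term lowers the barrier, counted from the separated molecules, by 8.1 kcal/mol. The next level differs by name in two things, the dispersion term and the basis set. From B3LYP-D3(BJ)/def2-SVP to B3LYP/6-31G(d)//B3LYP-D3(BJ)/def2-SVP the barrier, counted from the separated molecules, rises by 7.0 kcal/mol; both barriers are in electronic energy in the gas phase. Now a level that shares neither part of its name with the geometry's own. From B3LYP-D3(BJ)/def2-SVP to M06-2X/6-311+G(d,p)//B3LYP-D3(BJ)/def2-SVP the barrier, counted from the separated molecules, rises by 5.3 kcal/mol; both barriers are in electronic energy in the gas phase. The last level is of that sort too. From B3LYP-D3(BJ)/def2-SVP to ωB97X-D/def2-TZVP//B3LYP-D3(BJ)/def2-SVP the barrier, counted from the separated molecules, rises by 7.1 kcal/mol; both barriers are in electronic energy in the gas phase.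

Now the barriers themselves, in the same order. The list opens with a barrier of 18.3 kcal/mol at B3LYP-D3(BJ)/def2-SVP in the gas phase, in electronic energy, above the separated molecules. With the dispersion term removed there is a barrier of 26.4 kcal/mol at B3LYP/def2-SVP//B3LYP-D3(BJ)/def2-SVP in the gas phase, in electronic energy, above the separated molecules. Next comes a barrier of 25.3 kcal/mol at B3LYP/6-31G(d)//B3LYP-D3(BJ)/def2-SVP in the gas phase, in electronic energy, above the separated molecules. After it stands a barrier of 23.6 kcal/mol at M06-2X/6-311+G(d,p)//B3LYP-D3(BJ)/def2-SVP in the gas phase, in electronic energy, above the separated molecules. The list closes with a barrier of 25.4 kcal/mol at ωB97X-D/def2-TZVP//B3LYP-D3(BJ)/def2-SVP in the gas phase, in electronic energy, above the separated molecules.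

What about the far end of the path, the ring product against the two starting molecules? Again the geometry's own level goes at the head, with a reaction energy of -29.8 kcal/mol at B3LYP-D3(BJ)/def2-SVP in the gas phase, in electronic energy, between the separate, relaxed molecules of the two sides. With the dispersion term removed there is a reaction energy of -21.0 kcal/mol at B3LYP/def2-SVP//B3LYP-D3(BJ)/def2-SVP in the gas phase, in electronic energy, between the separate, relaxed molecules of the two sides. Next comes a reaction energy of -21.0 kcal/mol at B3LYP/6-31G(d)//B3LYP-D3(BJ)/def2-SVP in the gas phase, in electronic energy, between the separate, relaxed molecules of the two sides. After it stands a reaction energy of -30.2 kcal/mol at M06-2X/6-311+G(d,p)//B3LYP-D3(BJ)/def2-SVP in the gas phase, in electronic energy, between the separate, relaxed molecules of the two sides. The list closes with a reaction energy of -27.7 kcal/mol at ωB97X-D/def2-TZVP//B3LYP-D3(BJ)/def2-SVP in the gas phase, in electronic energy, between the separate, relaxed molecules of the two sides.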